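As drawn, the reactant `c1ccc(/[CH:2]=[CH:3]/[CH:7]=[CH:1]\[CH:6]=[CH2:4])nc1` is an open chain of six carbons running from C2 through C3, C7, C1 and C6 to the methylene end C4. A pyridyl ring sits on C2, attached at the carbon next to its nitrogen, and the other chain atoms carry hydrogens alone. In the product `c1ccc([C@@H:2]2[CH2:4][CH:6]=[CH:1][CH:7]=[CH:3]2)nc1` the chain has become a six-membered ring. C4-C2 forms, C6-C1 and C7-C3 each rise to a double bond, and C4-C6, C1-C7 and C3-C2 each drop to a single bond.

The forecaster reasoned that the cost of the step should be the work of folding the chain plus some loss of conjugation at the saddle point. It thought that the pyridyl group would neither help nor hinder the closure. The forecaster assumed an extended chain as the lowest minimum, so that a conformational penalty would be counted into the barrier. The forecaster argued that trading a pi bond for a sigma bond should drive the reaction, and it expected the driving force to be trimmed by the lost conjugation of the pyridyl ring with the chain.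

A convention is needed at this point: unless something else is named, an energy here is an electronic energy at ωB97M-V/def2-TZVP on geometries from B3LYP-D3(BJ)/def2-SVP in the gas phase, and a barrier is counted from the reactant at its lowest located minimum. For the closure the calculation gives a 30.7 kcal/mol barrier in electronic energy above the reactant at its lowest located minimum at ωB97M-V/def2-TZVP//B3LYP-D3(BJ)/def2-SVP in the gas phase. On the height of the saddle point, the blind forecast of 32.0 kcal/mol for the barrier in electronic energy above the reactant at its lowest located minimum at ωB97M-V/def2-TZVP//B3LYP-D3(BJ)/def2-SVP in the gas phase lies 1.3 kcal/mol over the calculated value and counts as a hit. The blind forecast of -12.0 kcal/mol for the reaction energy in electronic energy between the separate, relaxed molecules of the two sides at ωB97M-V/def2-TZVP//B3LYP-D3(BJ)/def2-SVP in the gas phase lies 3.5 kcal/mol over the calculated value.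

The same saddle point can be quoted in other kinds of energy. Next in the sequence comes a 30.3 kcal/mol barrier in electronic energy with zero-point energy above the reactant at its lowest located minimum at ωB97M-V/def2-TZVP//B3LYP-D3(BJ)/def2-SVP in the gas phase. The thermal terms lead to a 29.7 kcal/mol barrier in enthalpy above the reactant at its lowest located minimum at ωB97M-V/def2-TZVP//B3LYP-D3(BJ)/def2-SVP in the gas phase. With entropy included, the step has a 31.2 kcal/mol barrier in free energy (harmonic, 1 atm) above the reactant at its lowest located minimum at ωB97M-V/def2-TZVP//B3LYP-D3(BJ)/def2-SVP in the gas phase. In the treatment after Grimme each vibration's entropy lies between that of a harmonic oscillator and that of a free rotor, closer to the rotor the softer the vibration, while zero-point energy and enthalpy stay harmonic. Applied to this closure, it yields a 31.2 kcal/mol barrier in free energy (low modes after Grimme, 1 atm) above the reactant at its lowest located minimum at ωB97M-V/def2-TZVP//B3LYP-D3(BJ)/def2-SVP in the gas phase. With the other standard state one finds a 31.2 kcal/mol barrier in free energy (low modes after Grimme, 1 M) above the reactant at its lowest located minimum at ωB97M-V/def2-TZVP//B3LYP-D3(BJ)/def2-SVP in the gas phase.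

Turning to the level of theory, keeping the structures of the saddle point and of the minima on both sides as B3LYP-D3(BJ)/def2-SVP gave them, the barrier in electronic energy above the reactant at its lowest located minimum in the gas phase is 29.5 kcal/mol at B3LYP-D3(BJ)/def2-SVP, 31.4 kcal/mol at M06-2X/def2-TZVP, 28.5 kcal/mol at PBE0-D3(BJ)/def2-TZVP and 30.7 kcal/mol at ωB97M-V/def2-TZVP. For one of these levels the difference is stated directly: set against B3LYP-D3(BJ)/def2-SVP, M06-2X/def2-TZVP//B3LYP-D3(BJ)/def2-SVP raises the barrier, counted from the reactant at its lowest located minimum, by 1.8 kcal/mol, both in electronic energy in the gas phase. As for the medium, going from the gas phase to a conductor-like polarizable continuum model of toluene at B3LYP-D3(BJ)/def2-SVP, in electronic energy, moves the barrier, counted from the reactant at its lowest located minimum, by 0.1 kcal/mol, which counts as about the same. Going from the gas phase to a conductor-like polarizable continuum model of acetonitrile at B3LYP-D3(BJ)/def2-SVP, in electronic energy, moves the barrier, counted from the reactant at its lowest located minimum, by 0.2 kcal/mol, which counts as about the same.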